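What stays the same in both reactions? You start each time from `C[C:3](=[O:1])[CH:7]=[C:8]=[O:2]`, with O1 on C3 and O2 on C8, and you bring it to a terminal alkyne. Here is the trifluoromethyl case as drawn: `C[C:3](=[O:1])[CH:7]=[C:8]=[O:2].FC(F)(F)[C:4]#[CH:9]>>C[c:3]1[o:1][c:4](C(F)(F)F)[cH:9][c:8](=[O:2])[cH:7]1`. Read it with me. O1 forms a new bond to C4, and C8 forms a new bond to C9. Inside the new ring the drawn bonds shift as well: C3-C7 gains double-bond character, while O1-C3 and C7-C8 each drop to a single bond and C4-C9 drops from a triple to a double bond. The product, `Cc1cc(=O)cc(C(F)(F)F)o1`, holds a six-membered ring.

And what changes? Only the group on C4. In one member it is trifluoromethyl, with the alkyne `[CH:9]#[C:4]C(F)(F)F`; in the other it is 4-chlorophenyl, with the alkyne `[CH:9]#[C:4]c1ccc(Cl)cc1`. C4 gains a bond in this reaction, and the varied group sits directly on that atom. You now have two open questions. What does the swap do to the barrier? And what does it do to each of the two new bonds?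

Take the barrier. Unless something else is named, an energy here is an electronic energy at ωB97M-V/def2-TZVP on geometries from B3LYP-D3(BJ)/def2-SVP in the gas phase, and a barrier is counted from the separated molecules. In the calculation, from the trifluoromethyl member to the 4-chlorophenyl member the barrier in electronic energy above the separated molecules at ωB97M-V/def2-TZVP//B3LYP-D3(BJ)/def2-SVP in the gas phase goes down by 3.0 kcal/mol, from 22.7 kcal/mol to 19.7 kcal/mol.

Now put the two transition states side by side. Bond orders are Wiberg bond orders in the IAO basis, at B3LYP-D3(BJ)/def2-SVP. Begin with O1-C4, the bond at the carbon that carries the varied group. How far has it come? The share of its change in bond order that O1-C4 has made at the transition state of the 4-chlorophenyl member, 1%, is smaller than that at the transition state of the trifluoromethyl member, 20%. Then turn to C8-C9, the bond at the other alkyne carbon. The share of its change in bond order that C8-C9 has made at the transition state of the 4-chlorophenyl member, 46%, is larger than that at the transition state of the trifluoromethyl member, 24%. Stay with the 4-chlorophenyl member for a moment: C8-C9 is further along than O1-C4 at the transition state of the 4-chlorophenyl member.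

How evenly do the two bonds change? The synchronicity at the transition state of the trifluoromethyl member, 0.91, is larger than that at the transition state of the 4-chlorophenyl member, 0.03. And the mean over both bonds? The mean share of their change in bond order that the two forming bonds have made at the transition state of the trifluoromethyl member, 22%, and that at the transition state of the 4-chlorophenyl member, 24%, are about the same. Where on the path do these saddle points stand? The transition state is early in both members. Where does the step end? For the two products the calculation finds that the reaction energy in electronic energy between the separate, relaxed molecules of the two sides at ωB97M-V/def2-TZVP//B3LYP-D3(BJ)/def2-SVP in the gas phase for the trifluoromethyl member, -60.3 kcal/mol, is lower than that for the 4-chlorophenyl member, -57.3 kcal/mol.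

Now return to the bond at the varied carbon. Does the barrier go along with the share of O1-C4 here?

In this pair the lower barrier in electronic energy above the separated molecules at ωB97M-V/def2-TZVP//B3LYP-D3(BJ)/def2-SVP in the gas phase goes with the smaller share of its change in bond order that O1-C4 has made at the transition state.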